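Look at what sits on the reacting atoms in `FC(F)(F)/[CH:8]=[CH:4]/[CH:5]=[CH2:3].c1coc(C[CH:2]=[O:7])c1>>FC(F)(F)[C@H:8]1[CH:4]=[CH:5][CH2:3][C@@H:2](Cc2ccco2)[O:7]1`. C8, at one end of the diene, carries the trifluoromethyl group, and C3, at the other end, is a methylene end. C4 and C5 are the two inner carbons of the diene. C2 is the aldehyde carbon and O7 its oxygen, and a methylene group links C2 to the furan ring. In the product, a ring of six atoms holds C8, C4, C5, C3, C2 and O7, with the trifluoromethyl group on C8 and the furan-bearing arm on C2.

Two new bonds appear: C3-C2 and C8-O7. C2-O7 drops to a single bond, as do C4-C8 and C3-C5, while C5-C4 rises to a double bond. As drawn, from left to right, this step is a hetero-Diels-Alder reaction of a diene with a heterodienophile.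

The endo saddle point of this step, where the reacting atoms form a ring of six atoms, and the minima on both sides were optimised at B3LYP-D3(BJ)/def2-SVP. Every other level here is a single point on those structures. How high is the barrier at the level of the geometry? What do the other two levels give? What does each level give for the reaction energy? And how far does each single point stand from the barrier of the geometry's own level?

The setting, unless another is named: electronic energy, B3LYP-D3(BJ)/def2-SVP, the gas phase, with a barrier measured from the separated molecules. The step faces a barrier that comes to 19.4 kcal/mol above the separated molecules, in electronic energy at B3LYP-D3(BJ)/def2-SVP in the gas phase. The next single point yields a barrier that comes to 17.4 kcal/mol above the separated molecules, in electronic energy at PBE0-D3(BJ)/def2-SVP//B3LYP-D3(BJ)/def2-SVP in the gas phase. The last one comes out with a barrier that comes to 24.5 kcal/mol above the separated molecules, in electronic energy at ωB97M-V/def2-TZVP//B3LYP-D3(BJ)/def2-SVP in the gas phase.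

Now the product end of the path, taken in the same order. The calculation puts a -27.8 kcal/mol reaction energy between the separate, relaxed molecules of the two sides, in electronic energy at B3LYP-D3(BJ)/def2-SVP in the gas phase on this step. Next stands a -36.4 kcal/mol reaction energy between the separate, relaxed molecules of the two sides, in electronic energy at PBE0-D3(BJ)/def2-SVP//B3LYP-D3(BJ)/def2-SVP in the gas phase. The last single point brings a -30.0 kcal/mol reaction energy between the separate, relaxed molecules of the two sides, in electronic energy at ωB97M-V/def2-TZVP//B3LYP-D3(BJ)/def2-SVP in the gas phase.

That leaves the distance between the barriers, level by level. With B3LYP-D3(BJ)/def2-SVP as the reference, PBE0-D3(BJ)/def2-SVP//B3LYP-D3(BJ)/def2-SVP gives a barrier, counted from the separated molecules, that is 2.0 kcal/mol lower, in electronic energy in the gas phase. And for the last single point, with B3LYP-D3(BJ)/def2-SVP as the reference, ωB97M-V/def2-TZVP//B3LYP-D3(BJ)/def2-SVP gives a barrier, counted from the separated molecules, that is 5.1 kcal/mol higher, in electronic energy in the gas phase.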